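Which bonds have to be made and broken in `CC[O:9][C@@:8]1(COC(C)(C)C)[N:6]=[N:1]1>>CC[O:9][C:8]COC(C)(C)C.[N:6]#[N:1]`? You have two bonds to break, C8-N6 and C8-N1. The step drawn here, read from left to right, is a loss of dinitrogen from a diazirine to a carbene. What do you start from? The reactant `CC[O:9][C:8]1(COC(C)(C)C)[N:6]=[N:1]1` is a three-membered ring of C8, N6 and N1, with a double bond drawn between N6 and N1. C8 is the one carbon of that ring, and beyond its two ring bonds it carries two groups: an ethoxy group, joined through O9, and a tert-butoxymethyl group, joined through its methylene carbon. What is new on the other side? You make no bond between atoms that stood apart. N6 and N1 leave as the dinitrogen molecule `N#N`, with a triple bond drawn between them, and each nitrogen now bears only the other. C8 remains as the carbene centre of `CC[O:9][C:8]COC(C)(C)C`, with two bonds, one to O9 and one to the methylene carbon. The geometries come from B3LYP-D3(BJ)/def2-SVP; the barriers, electronic energies in the gas phase, count from the reactant at its lowest located minimum. Between M06-2X/def2-TZVP and ωB97M-V/def2-TZVP this step's barrier moves by -2.3 kcal/mol: from 29.5 kcal/mol to 27.2 kcal/mol. Over 57 steps of the class, computed alike, that change has a median of -2.1 kcal/mol; its middle eight tenths run from -2.4 kcal/mol to -1.8 kcal/mol: this step lies inside that span. For a next step of this class computed alike, add the class's median to its barrier at M06-2X/def2-TZVP and allow 0.3 kcal/mol either way for the barrier at ωB97M-V/def2-TZVP: of the steps counted, eight of ten or more bear that out. With nothing added this step's barriers at M06-2X/def2-TZVP and at ωB97M-V/def2-TZVP lie 2.3 kcal/mol apart; once the median is added the distance is 0.2 kcal/mol (the sum: 27.4 kcal/mol): within the allowance. None of the 57 steps counted is this step.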